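Reading the drawing first: the hydroxymethyl member is `OC[C:4](/[CH:2]=[CH:3]\[CH:8]=[CH2:1])=[CH2:9]>>OC[C:4]1=[CH:2][CH:3]=[CH:8][CH2:1][CH2:9]1`, and the oxazol-2-yl member is `c1coc([C:4](/[CH:2]=[CH:3]\[CH:8]=[CH2:1])=[CH2:9])n1>>c1coc([C:4]2=[CH:2][CH:3]=[CH:8][CH2:1][CH2:9]2)n1`. The two differ in one place, the group on C4. In the open chain, C4 carries that group and the methylene end C9, and it is bonded to C2. C2 is double-bonded to C3, C3 is joined to C8, and C8 is double-bonded to the methylene end C1. C1-C9 forms. C4-C9, C2-C3 and C1-C8 drop to single bonds, and C2-C4 and C3-C8 rise to double bonds. The drawn product has a six-membered ring. So the varied group sits on an atom next to C9, one of the two carbons that gain the new bond. Hydroxymethyl is a saturated carbon bearing a hydroxyl. Oxazol-2-yl is a five-membered ring, attached through the carbon between its oxygen and its nitrogen.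

The forecaster reasoned that the hydroxymethyl group would act as a plain alkyl group with no conjugation to the triene. It expected the hydroxyl to fold back toward the pi system in the lowest reactant conformer, and it thought this contact would help the stiffer transition state less. That should push this member's barrier up a little. The forecaster expected the flat oxazol-2-yl ring to conjugate with the closing array and to spread the partial charge building there. The forecaster concluded that both effects would push the same way, with the oxazol-2-yl member closing the more easily.

Unless something else is named, barriers are counted from the reactant at its lowest located minimum and given in electronic energy, in the gas phase, at ωB97M-V/def2-TZVP//B3LYP-D3(BJ)/def2-SVP. The blind forecast that the oxazol-2-yl member would have the lower barrier holds: the barrier in electronic energy above the reactant at its lowest located minimum at ωB97M-V/def2-TZVP//B3LYP-D3(BJ)/def2-SVP in the gas phase for the hydroxymethyl member, 27.8 kcal/mol, is higher than that for the oxazol-2-yl member, 26.7 kcal/mol. The barrier in electronic energy above the reactant at its lowest located minimum at ωB97M-V/def2-TZVP//B3LYP-D3(BJ)/def2-SVP in the gas phase of the oxazol-2-yl member lies 1.1 kcal/mol below that of the hydroxymethyl member. On the size of that gap, the blind forecast of 1.5 kcal/mol for the gap by which the oxazol-2-yl member would lie below the other, both barriers taken in electronic energy above the reactant at its lowest located minimum at ωB97M-V/def2-TZVP//B3LYP-D3(BJ)/def2-SVP in the gas phase, came out 0.4 kcal/mol too large, which counts as a hit.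

Now the two transition states. The bond to ask about is C1-C9, the new bond, with its C9 end next to the varied group. The bond orders are of Wiberg's kind, in the IAO basis, at B3LYP-D3(BJ)/def2-SVP. The two members are about the same in the C1-C9 distance and the share of its change in bond order that C1-C9 has made, all at the transition state. The transition state is central in both members.

As for where the step ends, the reaction energy in electronic energy between the reactant and the product, each at its lowest located minimum at ωB97M-V/def2-TZVP//B3LYP-D3(BJ)/def2-SVP in the gas phase for the oxazol-2-yl member, -24.5 kcal/mol, is lower than that for the hydroxymethyl member, -23.1 kcal/mol. The barriers can also be read with the method used for the geometries. The barrier in electronic energy above the reactant at its lowest located minimum at B3LYP-D3(BJ)/def2-SVP in the gas phase for the hydroxymethyl member, 26.0 kcal/mol, is higher than that for the oxazol-2-yl member, 23.2 kcal/mol.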